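Which bonds change in `C[C:4]1(C)[CH:5]=[CH:9][C:6](c2ccc([N+](=O)[O-])cc2)=[CH:7][S:2]1>>C[C:4](C)=[CH:5]/[CH:9]=[C:6](/c1ccc([N+](=O)[O-])cc1)[CH:7]=[S:2]`, and what does its reaction energy come to?

S2-C4 has to be broken, and double bonds have to be made at S2-C7, C4-C5 and C9-C6. As drawn, from left to right, this step is a six-electron ring opening of a 2H-thiopyran, in which the bond from sulfur to the saturated ring carbon breaks, to an open-chain thiocarbonyl compound with a cis middle double bond.

The reactant is a six-membered ring that holds one sulfur atom and five carbon atoms. Its sulfur, S2, is bonded by single bonds to C4 and C7. C4 carries two methyl groups and has C5 as its remaining ring partner. C5 and C9 each bear one hydrogen and are joined by a double bond, while C9 is singly bonded to C6. C6 carries a phenyl ring with a nitro group in the para position, and its double bond runs to C7, which bears one hydrogen. Of the ring carbons, C4 alone has no double bond in the reactant.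

The product is an isomer of the reactant: an open chain that runs from C4 through C5, C9, C6 and C7 to S2. S2 stands at one end of this chain, with C7 as its one bonding partner, and the carbon-sulfur double bond closes the chain there. At the other end, C4 bears its two methyl groups and is doubly bonded to C5. Between these two ends, C5-C9 drops to a single bond and C6-C7 drops to a single bond. Each carbon of the chain now carries a double bond, and double and single bonds alternate along it from C4 to S2.

All energies are electronic energies in the gas phase; both levels are run on one set of geometries, from B3LYP-D3(BJ)/def2-SVP; each reaction energy is taken between the reactant and the product, each at its lowest located minimum. For this step the calculation gives a reaction energy of 13.7 kcal/mol at B3LYP-D3(BJ)/def2-SVP and of 19.6 kcal/mol at ωB97M-V/def2-TZVP: a shift of +5.9 kcal/mol. Among the 290 steps counted for this class, the median shift is +5.6 kcal/mol, with eight of ten between +3.8 kcal/mol and +7.0 kcal/mol; this step, one of those counted, lies inside that span. As to a further step of the class, its reaction energy at B3LYP-D3(BJ)/def2-SVP plus 5.6 kcal/mol stands for the one at ωB97M-V/def2-TZVP, with a margin of 1.8 kcal/mol, as far as that span reaches from the median; what the margin covers is the shift's spread among the counted steps, not the error of either level. On this step: 13.7 kcal/mol plus 5.6 kcal/mol gives 19.3 kcal/mol, against 19.6 kcal/mol at ωB97M-V/def2-TZVP; 0.3 kcal/mol apart, inside the margin.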